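`CC(N)(N)[C:9](=[O:1])[CH2:4][OH:8]`

Which bonds have to be made and broken among C9, O1, C4, O8, H4 and H8? Read them off the drawing: `CC(N)(N)[C:9](=[O:1])[CH2:4][OH:8]>>CC(N)(N)[CH:9]([OH:1])[CH:4]=[O:8]`. The class of this step gathers steps that start from one molecule, drawn from two public data sets and recomputed at one level, in each of which, as here, a carbon-hydrogen bond forms, a hydrogen-oxygen bond forms, a carbon-hydrogen bond breaks, a hydrogen-oxygen bond breaks, a carbon-oxygen single bond becomes a double bond and a carbon-oxygen double bond becomes a single bond. The class takes in which changing bonds share an atom and leaves out all else in a structure; in size the members go up to 10 non-hydrogen atoms.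

What do you have at the start? The reactant, `CC(N)(N)[C:9](=[O:1])[CH2:4][OH:8]`, is one neutral molecule built on a chain of four carbons. C9 is a ketone carbon: it carries the double bond to O1, and its two carbon neighbours are C4 and a carbon bearing a methyl group and two amino groups. C4 stands at the end of the chain: it carries H4, another hydrogen and the hydroxyl oxygen O8, and O8 holds H8. What happens at these atoms? C4-H4 breaks and O8-H8 breaks. Which bonds take their place? C9-H4 forms and O1-H8 forms. Look at the two hydrogens: H4 is bound to a carbon on both sides of the arrow, H8 to an oxygen on both sides. C4-O8 rises to a double bond and C9-O1 drops to a single bond. Each of C9, O1, C4 and O8 stands in two of the six changing bonds. At the saddle point the reacting atoms form a ring of six atoms. The product, `CC(N)(N)[CH:9]([OH:1])[CH:4]=[O:8]`, is an aldehyde: C4 now bears the carbonyl oxygen O8, and C9 bears the former H4 and a hydroxyl group made of O1 and the former H8.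

Both barriers count from the minimum at the reactant end of the path, at B3LYP-D3(BJ)/def2-SVP, with geometries and harmonic frequencies of that level, as an ideal gas at 298.15 K and 1 atm; in this class one molecule passes through the saddle point. A Gibbs free energy of activation adds to the electronic barrier the changes in zero-point energy, thermal enthalpy and, times minus the temperature, entropy. This step's barrier: 42.3 kcal/mol in electronic energy, 38.9 kcal/mol in free energy; the correction is -3.4 kcal/mol. 76 of this class's steps give a median correction of -3.2 kcal/mol; their middle four fifths span -4.3 kcal/mol to -2.5 kcal/mol; the step told here lies inside that range. For a further step of the class: its electronic barrier less 3.2 kcal/mol, margin 1.1 kcal/mol: enough in at least four of five counted steps. For this step the median correction gives 39.1 kcal/mol, the computed barrier 38.9 kcal/mol: a gap of 0.2 kcal/mol, inside the margin.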